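Let us start with what the board shows: `CC(=O)[CH2:4][C@H:5](C(F)(F)F)[O:7][C:2](C)=[O:3]`. C5 bears the trifluoromethyl group and the oxygen O7 of an acetate. Its neighbour C4 bears the acetyl group and the hydrogen H4. O7 sits on C2, and C2 carries the carbonyl oxygen O3 and a methyl group. Going along the chain from H4 through C4, C5, O7 and C2 to O3, we count six atoms.

Now the change as drawn: `CC(=O)[CH2:4][C@H:5](C(F)(F)F)[O:7][C:2](C)=[O:3]>>CC(=O)/[CH:4]=[CH:5]/C(F)(F)F.C[C:2](=[O:7])[OH:3]`. H4-C4 breaks, C5-O7 breaks and H4-O3 forms, in the same step. C4-C5 rises to a double bond, O7-C2 gains double-bond character and C2-O3 drops to a single bond. Off the board come an alkene and acetic acid, `CC(=O)O`.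

Where is the fork? The bonds are the same on both paths, and the paths go by the names of their alkenes. The E-alkene path ends in `CC(=O)/C=C/C(F)(F)F`. The Z-alkene path, `CC(=O)[CH2:4][C@@H:5](C(F)(F)F)[O:7][C:2](C)=[O:3]>>CC(=O)/[CH:4]=[CH:5]\C(F)(F)F.C[C:2](=[O:7])[OH:3]`, ends in `CC(=O)/C=C\C(F)(F)F`. The reactants drawn for these paths are mirror images, but either enantiomer can take either path. The acetyl group and the trifluoromethyl group stand on opposite sides of the new double bond in the E-alkene and on one side in the Z-alkene. At each transition state the reacting atoms form a ring of six atoms, and in both transition states the carbonyl of the acetyl group on C4 is s-cis to the forming C4-C5 double bond.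

What should we look for at those rings? The forecaster reasoned that the arrangement around the forming double bond would decide the comparison. The forecaster pictured the fragments on C4 and C5 as nearly coplanar at the transition state, with groups bound for one side of the alkene pressed against each other. The forecaster expected the trifluoromethyl group to be brought face to face with the acetyl group on the Z-alkene path. The fluorines and the carbonyl oxygen should repel each other there. On the E-alkene path the two groups should face only hydrogens. The forecaster expected that the E-alkene path would have the lower barrier. It guessed a definite size for the gap between the two.

Before any energy goes on the board, one convention: unless the sentence names something else, read every energy as electronic energy at ωB97M-V/def2-TZVP on geometries from B3LYP-D3(BJ)/def2-SVP in the gas phase and every barrier as measured from the reactant at its lowest located minimum. The blind forecast that the E-alkene path would have the lower barrier holds: the barrier in electronic energy above the reactant at its lowest located minimum at ωB97M-V/def2-TZVP//B3LYP-D3(BJ)/def2-SVP in the gas phase on the Z-alkene path, 49.5 kcal/mol, is higher than that on the E-alkene path, 43.2 kcal/mol. As to the size of the gap, the blind forecast of 2.5 kcal/mol for the gap by which the E-alkene path would lie below the other, both barriers taken in electronic energy above the reactant at its lowest located minimum at ωB97M-V/def2-TZVP//B3LYP-D3(BJ)/def2-SVP in the gas phase, came out 3.8 kcal/mol too small.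

Side by side on the board, the barrier in electronic energy above the reactant at its lowest located minimum at ωB97M-V/def2-TZVP//B3LYP-D3(BJ)/def2-SVP in the gas phase of the E-alkene path lies 6.3 kcal/mol below that of the Z-alkene path, and the E-alkene path is favoured over the Z-alkene path, of the paths computed.

Now we look inside the two transition states, and for that we need one more convention: the bond orders are of Wiberg's kind, in the IAO basis and the charges are IAO charges, at B3LYP-D3(BJ)/def2-SVP. Across the pair, the two paths are about the same in the mean share of their change in bond order that the three forming and breaking bonds have made, the charge on H4, the charge on C4, the charge on C5, the charge on O7, the charge on O3 and the synchronicity, all at the transition state. On the E-alkene path we ask how the changing bonds stand against each other: H4-O3 is further along than C5-O7 at the E-alkene transition state, and H4-C4 and H4-O3 are about equally far along at the E-alkene transition state. The Z-alkene path gets the same two questions: at the Z-alkene transition state, H4-O3 is further along than C5-O7, and at the Z-alkene transition state, H4-C4 and H4-O3 are about equally far along.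

Next we look at the product side of each path, where the two alkenes stand apart: the reaction energy in electronic energy between the separate, relaxed molecules of the two sides at ωB97M-V/def2-TZVP//B3LYP-D3(BJ)/def2-SVP in the gas phase on the Z-alkene path, 23.4 kcal/mol, is higher than that on the E-alkene path, 18.3 kcal/mol. We close on the barriers taken from the geometry calculations themselves: the barrier in electronic energy above the reactant at its lowest located minimum at B3LYP-D3(BJ)/def2-SVP in the gas phase on the Z-alkene path, 45.5 kcal/mol, is higher than that on the E-alkene path, 39.7 kcal/mol.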